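`CC(=O)/[CH:5]=[CH:9]/[CH:1]=[CH2:6].FC(F)[CH:7]=[O:3]`

Six reacting atoms make up the ring in which the bonds change: C5, C9, C1 and C6 from the diene `C=C/C=C/C(C)=O`, C7 and O3 from the aldehyde `O=CC(F)F`. The step as drawn is `CC(=O)/[CH:5]=[CH:9]/[CH:1]=[CH2:6].FC(F)[CH:7]=[O:3]>>CC(=O)[C@H:5]1[CH:9]=[CH:1][CH2:6][C@H:7](C(F)F)[O:3]1`. Two bonds form here, C6-C7 and C5-O3, and they join the two ends of the diene chain to the two atoms of the carbonyl group. C1-C9 rises to a double bond in the product ring, and C5-C9, C1-C6 and C7-O3 drop to single bonds.

The second reaction starts from `[CH2:6]=[CH:1]/[CH:9]=[CH:5]/SCC` and the same aldehyde. One thing differs: the acetyl group on C5 gives way to an ethylthio group. That group sits directly on a reacting atom, one that gains a bond to O3. C6, the atom at the other end of the chain, stands three bonds away from C5.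

What has to be known? Does the exchange alter the barrier at all? Does it reach only the bond at C5, or also the bond at C6? A barrier for each member comes first, on a stated footing: unless something else is named, barriers are counted from the separated molecules and given in electronic energy, in the gas phase, at ωB97M-V/def2-TZVP//B3LYP-D3(BJ)/def2-SVP. The calculation answers the first question plainly: going from the acetyl member to the ethylthio member lowers the barrier in electronic energy above the separated molecules at ωB97M-V/def2-TZVP//B3LYP-D3(BJ)/def2-SVP in the gas phase by 6.8 kcal/mol, from 20.0 kcal/mol to 13.2 kcal/mol.

A barrier says nothing yet about the structures at the saddle point. Each transition state has to be looked at bond by bond, and the terms for that need fixing: bond orders are Wiberg bond orders in the IAO basis and charges are IAO charges, at B3LYP-D3(BJ)/def2-SVP.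

The changed group stands on C5. The bond to examine is therefore the one that closes on that atom. How long is it in each member? C5-O3 at the transition state of the ethylthio member, 2.34 Å, is longer than that bond at the transition state of the acetyl member, 2.12 Å. And what of the new bond at the other end of the chain? C6-C7 at the transition state of the acetyl member, 2.01 Å, is longer than that bond at the transition state of the ethylthio member, 1.93 Å.

Within each member, which of the two bonds has come further? C6-C7 is further along than C5-O3 at the transition state of the acetyl member, and at the transition state of the ethylthio member, C5-O3 is less advanced than C6-C7. Where do the two saddle points stand on the path? The transition state is early in both members.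

What charge sits on the atoms of the carbon-oxygen bond that is closing? At the atom bearing the group, the charge on C5 at the transition state of the acetyl member, -0.05 e, is more positive than that at the transition state of the ethylthio member, -0.15 e. At the oxygen, the charge on O3 at the transition state of the ethylthio member, -0.52 e, is more negative than that at the transition state of the acetyl member, -0.46 e. And on the carbonyl carbon, which takes up the bond from C6? The charge on C7 at the transition state of the acetyl member, 0.12 e, and that at the transition state of the ethylthio member, 0.14 e, are about the same.

Where does each step end? The reaction energy in electronic energy between the separate, relaxed molecules of the two sides at ωB97M-V/def2-TZVP//B3LYP-D3(BJ)/def2-SVP in the gas phase for the ethylthio member, -36.0 kcal/mol, is lower than that for the acetyl member, -31.7 kcal/mol.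

Does the C6-C7 distance go along with the barrier in this pair?

In this pair the lower barrier in electronic energy above the separated molecules at ωB97M-V/def2-TZVP//B3LYP-D3(BJ)/def2-SVP in the gas phase goes with the shorter C6-C7 distance at the transition state.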